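`C[C:1]1=[CH:2][CH2:9][C:11](c2ncco2)=[CH:4][CH2:8]1`

H9-H8 is the bond to be made, and H9-C9 and C8-H8 are the bonds to be broken, in `C[C:1]1=[CH:2][CH2:9][C:11](c2ncco2)=[CH:4][CH2:8]1>>C[c:1]1[cH:2][cH:9][c:11](-c2ncco2)[cH:4][cH:8]1.[H][H]`. The step drawn here, read from left to right, is a loss of dihydrogen from a cyclohexa-1,4-diene to an arene. The reactant `C[C:1]1=[CH:2][CH2:9][C:11](c2ncco2)=[CH:4][CH2:8]1` is built on a six-membered carbon ring, and read around that ring the atoms run C1, C2, C9, C11, C4, C8. The ring holds two double bonds, C2-C1 and C4-C11, and two methylene carbons, C9 and C8, which stand opposite each other: three ring bonds separate them along either path. C9 carries H9 and one further hydrogen, and C8 carries H8 and one further hydrogen. C2 and C4 each bear one hydrogen. C1 bears a methyl group. C11, opposite C1 in the ring, bears an oxazole ring, a five-membered ring with one nitrogen and one oxygen, attached through the carbon that lies between those two heteroatoms. Both hydrogens that leave come from the methylene carbons, one from each, and they depart as the single molecule `[H][H]`. The other product, `C[c:1]1[cH:2][cH:9][c:11](-c2ncco2)[cH:4][cH:8]1`, contains a new arene ring: C9 and C8 now bear one hydrogen each, and C9-C2, C9-C11, C1-C8, C8-C4, C2-C1 and C4-C11 are all bonds of that arene as drawn. None of the bonds within the methyl group or the oxazole ring is among those that change. Both barriers are electronic energies in the gas phase, counted from the reactant at its lowest located minimum, on geometries from B3LYP-D3(BJ)/def2-SVP. This step's barrier reads 47.2 kcal/mol at B3LYP-D3(BJ)/def2-SVP and 51.0 kcal/mol at ωB97M-V/def2-TZVP, a move by +3.8 kcal/mol. Of its class 83 steps are computed alike: for them that move has a median of +3.6 kcal/mol, and eight of ten lie between +3.2 kcal/mol and +4.0 kcal/mol: this step lies inside that span. Add the class's median to a barrier at B3LYP-D3(BJ)/def2-SVP: in eight of ten or more of these steps the sum lay within 0.4 kcal/mol of the barrier at ωB97M-V/def2-TZVP; on a next step of the class allow for as much. On this step itself 47.2 kcal/mol with the median added gives 50.8 kcal/mol, 0.2 kcal/mol from the 51.0 kcal/mol at ωB97M-V/def2-TZVP: within that allowance; without the median added the miss is 3.8 kcal/mol; this step is one of the 83 steps counted.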